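Groups first, straight from the drawing: the azomethine ylide `CC(=O)/[CH:9]=[N+:6](/C)[CH2-:3]` has an acetyl group on C9 and a methyl group on N6, with the formal positive charge on N6 and the formal negative charge on C3, an unsubstituted methylene end. Its partner `CC(=O)O[CH:7]=[CH2:5]` has an acetoxy group on C7, bonded through oxygen, and C5 is the alkene's unsubstituted methylene end. The product is `CC(=O)O[C@@H:7]1[C@H:9](C(C)=O)[N:6](C)[CH2:3][CH2:5]1`.

The step drawn here, read from left to right, is a 1,3-dipolar cycloaddition of an azomethine ylide to an alkene.

Two bonds form: C9-C7 joins the acetyl-bearing carbon of the ylide to the acetoxy-bearing carbon of the alkene, and C3-C5 joins the two methylene ends. C7-C5 drops to a single bond. The carbon-nitrogen double bond of the ylide is drawn single in the product, and the product carries no formal charges. N6, C3, C5, C7 and C9 make up the five-membered ring of the product, in which C7 and C9 are adjacent stereocentres, each with one hydrogen. The transition state is exo, with acetoxy as the reference group, and s-trans at the carbonyl group on C9.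

Every structure stays as optimised in the gas phase; a solvent model changes the energy alone; each barrier stands above the separated molecules; every barrier here is an electronic energy at B3LYP-D3(BJ)/def2-SVP. The barrier of this step is 5.9 kcal/mol in the gas phase, 7.6 kcal/mol in a conductor-like polarizable continuum model of toluene: the change of medium shifts the barrier by +1.7 kcal/mol. Looking at all 168 counted steps of this class, the median of the shifts is +1.3 kcal/mol, and +0.9 kcal/mol to +1.9 kcal/mol is the span of eight in ten; this step, itself counted, lies within that span. With a further step of the class in view, add 1.3 kcal/mol to its barrier in the gas phase to estimate the one in the conductor-like model of toluene, plus or minus 0.6 kcal/mol, the span's greatest distance from the median; what the margin covers is the shift's spread among the counted steps, not a model's error. Taking this step as the case, 5.9 kcal/mol plus 1.3 kcal/mol is 7.2 kcal/mol, and the calculation in the conductor-like model of toluene has 7.6 kcal/mol; the two lie 0.4 kcal/mol apart, inside the margin; had nothing been added, 1.7 kcal/mol would lie between the two.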